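Two cyclopentadienes meet one aldehyde, `[O:7]=[CH:8]CF`, which carries a fluoromethyl group on its carbonyl carbon C8. The methyl member starts from `C[C:4]1=[CH:1][CH:2]=[CH:9]C1` and the chloro member from `Cl[C:4]1=[CH:1][CH:2]=[CH:9]C1`. In each diene the group stands on C4, a ring carbon at one end of the diene, and C9 is the other end.

Which bonds change? The methyl member is drawn as `C[C:4]1=[CH:1][CH:2]=[CH:9]C1.FC[CH:8]=[O:7]>>C[C@@:4]12C[C@@H:9]([CH:2]=[CH:1]1)[C@@H:8](CF)[O:7]2` and the chloro member as `Cl[C:4]1=[CH:1][CH:2]=[CH:9]C1.FC[CH:8]=[O:7]>>FC[C@H:8]1[C@@H:9]2C[C@@:4](Cl)([CH:1]=[CH:2]2)[O:7]1`. C9-C8 forms and C4-O7 forms. C8-O7 drops to a single bond, C2-C1 rises to a double bond, and C9-C2 and C1-C4 drop to a single bond. The varied group stands on an atom that gains a bond, and that atom ends up bound to oxygen.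

What should the group do? The forecaster expected positive charge to gather at C4 on the way to the transition state. It reasoned that a methyl group would stabilise that charge and raise the frontier orbital of the diene. It argued that chlorine would pull electrons away by induction, and that this pull would outweigh the donation from its lone pairs. The forecaster concluded that the methyl member would have the lower barrier and guessed a size for the gap.

The level is ωB97M-V/def2-TZVP//B3LYP-D3(BJ)/def2-SVP in the gas phase, the energies are given in electronic energy and a barrier is counted from the separated molecules, unless something else is named. On the order of the two barriers, the blind forecast that the methyl member would have the lower barrier holds: the barrier in electronic energy above the separated molecules at ωB97M-V/def2-TZVP//B3LYP-D3(BJ)/def2-SVP in the gas phase for the methyl member, 13.2 kcal/mol, is lower than that for the chloro member, 16.2 kcal/mol. The blind forecast of 2.0 kcal/mol for the gap by which the methyl member would lie below the other, both barriers taken in electronic energy above the separated molecules at ωB97M-V/def2-TZVP//B3LYP-D3(BJ)/def2-SVP in the gas phase, came out 1.0 kcal/mol too small, which counts as a hit. Member against member, the barrier in electronic energy above the separated molecules at ωB97M-V/def2-TZVP//B3LYP-D3(BJ)/def2-SVP in the gas phase of the chloro member lies 3.0 kcal/mol above that of the methyl member.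

What do the transition states look like? In each member the reacting atoms form a ring of six atoms, and the arrangement is endo. The bond orders are of Wiberg's kind, in the IAO basis and the charges are IAO charges, at B3LYP-D3(BJ)/def2-SVP. The transition state is central in both members.

How far has each new bond come? C4-O7 is the bond at the carbon that carries the group, and C9-C8 is the bond at the other end of the diene. At the transition state of the methyl member, C9-C8 is further along than C4-O7, and at the transition state of the chloro member, C9-C8 is further along than C4-O7. Setting the two optimised structures side by side, the two members are about the same in the C9-C8 distance, the C4-O7 distance, the charge on C9, the charge on C8 and the charge on O7, all at the transition state.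

What then differs at the transition state? On the carbon that carries the group, the charge on C4 at the transition state of the chloro member, 0.10 e, is more negative than that at the transition state of the methyl member, 0.16 e.

Where does the step end? The reaction energy in electronic energy between the separate, relaxed molecules of the two sides at ωB97M-V/def2-TZVP//B3LYP-D3(BJ)/def2-SVP in the gas phase for the chloro member, -15.6 kcal/mol, is higher than that for the methyl member, -17.0 kcal/mol.

How does the pair of barriers read at the level of the geometries? The barrier in electronic energy above the separated molecules at B3LYP-D3(BJ)/def2-SVP in the gas phase for the methyl member, 9.2 kcal/mol, is lower than that for the chloro member, 12.1 kcal/mol.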